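A: Here is `C[N:8]1[C:7](=O)[CH2:2][C@H:1]1N`, a ring of four atoms, going to `C=CN` and `CN=C=O`. On seeing these structures the forecaster thought of a thermal opening of the lactam ring into an alkene and a heterocumulene. The forecaster reasoned that an evenly paced four-centre opening would be electronically unfavourable. It expected one breaking bond to be mostly gone at the top of the path, and it expected the other to have only started to stretch.

B: Which of the two did it pick, and on what grounds?

A: C1 carries the amino group. The forecaster argued that stretching C1-N8 would put positive character on C1, where the amino lone pair could take it up. It reasoned that the negative character on N8 would spread into the neighbouring carbonyl group. The forecaster concluded that C1-N8 would be the long one at the saddle point, and that C2-C7 would be only moderately stretched there.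

B: And the height of the climb?

A: The forecaster thought that opening the small ring would help. It judged that cutting a carbon-nitrogen bond of an amide and a carbon-carbon bond next to a carbonyl group would still be costly. It expected the amino group to take something off that cost.

B: Where on the path did it put the saddle point?

A: The forecaster reasoned that one bond mostly gone and one just starting would average out midway, so it guessed central.

B: Then to the optimised geometry. What are the two bonds before anything happens?

A: The starting ring has C2-C7 at 1.54 Å at the reactant end of the path and C1-N8 at 1.48 Å.

B: Take the carbon-carbon bond at the saddle point.

A: The optimised saddle point has C2-C7 at 1.66 Å at the transition state. On that distance, the forecast of 1.85 Å for C2-C7 came out 0.19 Å too long.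

B: And the carbon-nitrogen bond?

A: There the structure shows C1-N8 at 2.51 Å. The forecast of 2.25 Å for C1-N8 came out 0.26 Å too short.

B: Is it a proper saddle point, and which stretch carries the motion across it?

A: It has a single imaginary frequency of 213i cm-1, and C1-N8 makes up 79% of the stretching of the two breaking bonds in the imaginary mode.

B: Lengths are one measure. How far have the bonds come electronically?

A: A convention comes in here: the charges are IAO charges and the bond orders are of Wiberg's kind, in the IAO basis, at B3LYP-D3(BJ)/def2-SVP. By that measure C1-N8 stands at 89% of its change in bond order at the transition state, while C2-C7 stands at 23% of its change in bond order.

B: What of N8 itself?

A: The nitrogen goes from a charge of -0.22 e on N8 at the reactant end of the path to a charge of -0.51 e on N8 at the transition state.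

B: And the two bonds averaged?

A: On average the two breaking bonds stand at 56% of their change in bond order. As to the place of the saddle point, the blind forecast that the transition state would be central holds: the transition state is central.

B: That leaves the energies. What is the convention?

A: For everything in kcal/mol, unless something else is named, an energy here is an electronic energy at ωB97M-V/def2-TZVP on geometries from B3LYP-D3(BJ)/def2-SVP in the gas phase, and a barrier is counted from the minimum at the reactant end of the path. The products' end of the path lies at a reaction energy of 14.6 kcal/mol in electronic energy between the minima at the two ends of the path at ωB97M-V/def2-TZVP//B3LYP-D3(BJ)/def2-SVP in the gas phase.

B: And the climb?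

A: The calculation finds a barrier in electronic energy above the minimum at the reactant end of the path at ωB97M-V/def2-TZVP//B3LYP-D3(BJ)/def2-SVP in the gas phase that comes to 37.8 kcal/mol. Against that number, the blind forecast of 36.0 kcal/mol for the barrier in electronic energy above the minimum at the reactant end of the path at ωB97M-V/def2-TZVP//B3LYP-D3(BJ)/def2-SVP in the gas phase came out 1.8 kcal/mol too low, which counts as a hit.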